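Start with the groups that sit on the reacting atoms, and read them off this drawing: `C[C@@H](C(=O)C(F)(F)F)[c:6]1[n:3][s:9][c:4](=O)[o:5]1>>C[C@@H](C(=O)C(F)(F)F)[C:6]#[N+:3][S-:9].O=[C:4]=[O:5]`. As drawn, from left to right, this step is a loss of carbon dioxide from a 1,3,4-oxathiazol-2-one to a nitrile sulfide.

What do you see on the ring? It has five atoms, in the order C6, N3, S9, C4, O5, and O5 closes back onto C6. C4 bears a carbonyl oxygen outside the ring. C6 bears the side chain, whose first carbon is a stereocentre with a methyl group, a hydrogen and a ketone carbonyl, and the ketone carbon in turn carries a trifluoromethyl group. What sits on N3, S9 and O5? Nothing: each of these three atoms is bonded to its two ring neighbours and to no other atom. The reactant as drawn has no formal charge on any atom.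

Which bonds must change? Read round the ring. O5 is bonded to C6 and to C4, and C6-O5 breaks. S9 is bonded to N3 and to C4, and S9-C4 breaks. Those two breaks cut C4, O5 and the carbonyl oxygen out of the ring as one unit. Within that unit, C4-O5 rises to a double bond. On the other side of the ring, C6-N3 is drawn as a triple bond in the product, while the nitrogen-sulfur bond stays in place. And the side chain? None of its bonds stands among those that change.

What is new on the right of the arrow? One ring has given two molecules. One is carbon dioxide, with C4 doubly bonded to each of its two oxygens. The other is an open chain that ends in a carbon-nitrogen triple bond, with a formal positive charge on N3 and a formal negative charge on the terminal S9.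

In this class one molecule passes through the saddle point; level, geometries and harmonic frequencies: B3LYP-D3(BJ)/def2-SVP; an ideal gas, 298.15 K, 1 atm; barriers count from the reactant at its lowest located minimum. From electronic to Gibbs free energy a barrier adds three changes: zero-point energy, thermal enthalpy, and entropy times minus the temperature. This reaction's barrier: 34.6 kcal/mol in electronic energy, 31.5 kcal/mol in free energy; the correction is -3.1 kcal/mol. By itself the entropy term is -1.5 kcal/mol: on one molecule's way to the saddle point, translation and nearly all rotation stay as they were. Four in five of 197 counted reactions of the class show a correction from -4.0 kcal/mol to -2.9 kcal/mol, median -3.4 kcal/mol; here it lies inside that range. A margin of 0.6 kcal/mol around the electronic barrier less 3.4 kcal/mol took in at least four in five of these reactions: keep it for a further reaction. Here: 34.6 kcal/mol less 3.4 kcal/mol leaves 31.2 kcal/mol, against 31.5 kcal/mol computed: 0.3 kcal/mol apart, inside the margin. On the same geometries the more reliable ωB97M-V/def2-TZVP gives this step an electronic barrier of 42.0 kcal/mol.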